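`COC[N:3]=[N+:8]=[N-:2].CCC[C:7](C)=[CH2:6]`

Which way round does this azide add to the alkene, and what does the calculation tell us about the two orientations?

Start with the ring of five atoms in which the bonds change: the three nitrogens N3, N8 and N2 of the azide and the two alkene carbons C6 and C7. Here are the two molecules with those labels on them: `COC[N:3]=[N+:8]=[N-:2]` and `CCC[C:7](C)=[CH2:6]`. Take a moment to read them. N3 is the nitrogen that carries the methoxymethyl group, N8 is the central nitrogen, and N2 is the terminal one, bonded to N8 alone. On the alkene, C6 is the methylene end, and C7 is the substituted carbon, bearing a methyl group and a propyl chain.

Now the fork. Each end of the azide has to find a carbon, and there are two ways of pairing them. One pairing puts the substituted carbon on the substituted nitrogen: `COC[N:3]=[N+:8]=[N-:2].CCC[C:7](C)=[CH2:6]>>CCC[C@@:7]1(C)[N:3](COC)[N:8]=[N:2][CH2:6]1`. Here N3-C7 and N2-C6 form, and the ring closes to `CCC[C@:7]1(C)[CH2:6][N:2]=[N:8][N:3]1COC`. In that ring N3, with its methoxymethyl group, is bonded to C7, and N2 is bonded to the methylene carbon C6. The other pairing puts the substituted carbon on the terminal nitrogen: `COC[N:3]=[N+:8]=[N-:2].CCC[C:7](C)=[CH2:6]>>CCC[C@:7]1(C)[N:2]=[N:8][N:3](COC)[CH2:6]1`. Now N3-C6 and N2-C7 form, giving `CCC[C@@:7]1(C)[CH2:6][N:3](COC)[N:8]=[N:2]1`, where C6 stands between N3 and C7. Each product is a five-membered ring with three nitrogens in a row. In both, N3-N8 drops to a single bond, and C7-C6 drops to a single bond as well. The five ring atoms are the same on the two paths, and the pairing is what differs.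

That leaves some questions open. How do the new bonds stand at each transition state? What barrier does each path have? And what tells the two transition states apart?

A word on the yardstick comes first: the bond orders are of Wiberg's kind, in the IAO basis, at B3LYP-D3(BJ)/def2-SVP. Take the substituted carbon at substituted nitrogen path. Of its two forming bonds, N2-C6 at the transition state of the substituted carbon at substituted nitrogen path, 2.13 Å, is shorter than N3-C7, 2.23 Å. As for their progress, on average the two forming bonds stand at 33% of their change in bond order at the transition state of the substituted carbon at substituted nitrogen path. Now ask the same things of the substituted carbon at terminal nitrogen path. Of its two forming bonds, N3-C6 at the transition state of the substituted carbon at terminal nitrogen path, 2.16 Å, and N2-C7, 2.16 Å, are about the same. For their progress, on average the two forming bonds stand at 35% of their change in bond order at the transition state of the substituted carbon at terminal nitrogen path.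

Next come the energies, and one convention covers them: unless the sentence names something else, read every energy as electronic energy at ωB97M-V/def2-TZVP on geometries from B3LYP-D3(BJ)/def2-SVP in the gas phase and every barrier as measured from the separated molecules. Each path has its barrier, and the barrier in electronic energy above the separated molecules at ωB97M-V/def2-TZVP//B3LYP-D3(BJ)/def2-SVP in the gas phase on the substituted carbon at substituted nitrogen path, 20.6 kcal/mol, and that on the substituted carbon at terminal nitrogen path, 21.5 kcal/mol, are about the same. Put as a single gap, the barrier in electronic energy above the separated molecules at ωB97M-V/def2-TZVP//B3LYP-D3(BJ)/def2-SVP in the gas phase of the substituted carbon at terminal nitrogen path and that of the substituted carbon at substituted nitrogen path lie 0.9 kcal/mol apart, which counts as about the same. For the verdict on the two paths, the substituted carbon at substituted nitrogen path and the substituted carbon at terminal nitrogen path lie too close to name a winner.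

What, then, tells the two transition states apart? Take one question at a time. How do they compare in progress when set side by side? In the calculation, the mean share of their change in bond order that the two forming bonds have made at the transition state of the substituted carbon at substituted nitrogen path, 33%, and that at the transition state of the substituted carbon at terminal nitrogen path, 35%, are about the same. How evenly do the two forming bonds advance on each path? Here the synchronicity at the transition state of the substituted carbon at substituted nitrogen path, 0.87, is smaller than that at the transition state of the substituted carbon at terminal nitrogen path, 0.98. Where along the path do these saddle points stand? The transition state is early in both paths.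

What about the two product rings? The reaction energy in electronic energy between the separate, relaxed molecules of the two sides at ωB97M-V/def2-TZVP//B3LYP-D3(BJ)/def2-SVP in the gas phase on the substituted carbon at terminal nitrogen path, -34.1 kcal/mol, is lower than that on the substituted carbon at substituted nitrogen path, -32.4 kcal/mol.

One more comparison is worth your attention, with the energies taken from the method that supplied the geometries. The barrier in electronic energy above the separated molecules at B3LYP-D3(BJ)/def2-SVP in the gas phase on the substituted carbon at substituted nitrogen path, 13.6 kcal/mol, is lower than that on the substituted carbon at terminal nitrogen path, 15.1 kcal/mol.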